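Which groups sit on or next to the reacting atoms of `CCC[C:7]#[C:2][C@@H:3](C)[O:6][S:1]C>>CCC[C:7](=[C:2]=[CH:3]C)[S@@:1](C)=[O:6]`?

The step drawn here, read from left to right, is a [2,3]-sigmatropic rearrangement of a propargylic sulfenate to an allenyl sulfoxide.

C3 carries a methyl group, a hydrogen and O6, and it is a stereocentre as drawn. Its neighbour C2 is one end of the triple bond; the other end, C7, carries a propyl group. O6 links C3 to S1, and S1 carries a methyl group.

Which bonds are made and broken? C7-S1 forms and C3-O6 breaks. The reacting atoms S1, O6, C3, C2 and C7 form a ring of five atoms at the saddle point.

What is new in the product? C7-C2, a triple bond in the reactant, is a double bond here, and C2-C3 rises to a double bond. C7, C2 and C3 now make up an allene. O6-S1 rises to a double bond. S1 is a sulfoxide sulfur bearing O6, its methyl group and C7, and it is the stereocentre as drawn.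

Gas phase, electronic energies, barriers from the reactant at its lowest located minimum; the geometries come from B3LYP-D3(BJ)/def2-SVP.

This step's barrier reads 21.7 kcal/mol at B3LYP-D3(BJ)/def2-SVP and 22.9 kcal/mol at ωB97M-V/def2-TZVP, a move by +1.2 kcal/mol.

In its class, 138 steps computed alike, the same change comes to +1.5 kcal/mol in the median and to between -0.5 kcal/mol and +4.0 kcal/mol in eight of ten: this step lies inside that span.

Here the allowance outweighs the class's median move, +1.5 kcal/mol; what carries over to a next step computed alike is the barrier at B3LYP-D3(BJ)/def2-SVP plus the class's median, with an allowance of 2.5 kcal/mol, as an estimate of the barrier at ωB97M-V/def2-TZVP: among the steps counted the allowance covered eight of ten or more.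

Left as they are, this step's two barriers are 1.2 kcal/mol apart; the median puts the sum at 23.2 kcal/mol, a distance of 0.3 kcal/mol: within the allowance.

The 138 steps counted do not include this step.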